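On seeing `O=[C:9](C[C@@H]1O[CH2:4]1)[NH2:5]` beside `O=[C:9]1C[C@@H]2O[C@@H:4]21` and `[NH3:5]`, the forecaster thought of an exchange among four atoms. The drawn structures show what has to change. C4 is a carbon of the epoxide ring and carries H4. C9 is the carbonyl carbon of the amide and carries N5. Between reactant and product C4-H4 breaks and N5-C9 breaks, while C9-C4 forms and N5-H4 forms. The product side holds a four-membered ketone ring fused to the epoxide, with ammonia beside it.

How high would the barrier be? The forecaster reasoned that moving a hydrogen from a non-acidic carbon to a weakly basic amide nitrogen should be costly. It reasoned that orbital overlap in so small a ring of reacting atoms would be poor and that the short tether would constrain the geometry. The forecaster expected the fused small rings of the product to push the barrier toward the upper part of the range it had in mind for exchanges of this kind.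

Where would H4 sit? The forecaster pictured the amino group departing from C9 and pulling H4 off C4. It expected H4 to lie between C4 and N5, somewhat closer to nitrogen.

How close would the two carbons be? The forecaster reasoned that the tether should keep C9 and C4 near each other even in the reactant. It expected the new bond to be partly formed at the saddle point, stretched beyond a single bond but with the ring closing.

What look would the transition state have? The forecaster argued that an energetically costly step should have a product-like saddle point. It expected N5-C9 to be largely broken there, and it concluded that the transition state would be late.

The energies at B97-D3/def2-mSVP are electronic energies in the gas phase, each side as the set optimised it, the molecules of a side together as one complex: the energies and the saddle point come from the data set of Grambow, Pattanaik and Green, which checked that the motion of the imaginary mode fits the bonds that change and reports no path followed down from the saddle point. Ours, at B3LYP-D3(BJ)/def2-SVP on the set's geometries, are the bond orders (Wiberg, IAO basis), the IAO charges and any energy named at that level.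

What do the four reacting atoms look like at the saddle point? They form a ring of four atoms, and the optimised structure has a single imaginary frequency of 575i cm-1. The carbon-carbon contact comes with a C9-C4 distance of 2.47 Å at the transition state, set against a C9-C4 distance of 1.54 Å in the products' complex. On that length, the blind forecast of 1.85 Å for C9-C4 at the transition state came out 0.62 Å too short.

Where is the hydrogen? The calculation places it with an N5-H4 distance of 1.08 Å and a C4-H4 distance of 1.82 Å. In the reactant picture there is a C4-H4 distance of 1.10 Å in the reactant, and the product side shows an N5-H4 distance of 1.02 Å in the products' complex. The blind forecast of 1.30 Å for N5-H4 at the transition state came out 0.22 Å too long.

What of the amide bond? The reactant has an N5-C9 distance of 1.37 Å in the reactant, and the saddle point has an N5-C9 distance of 1.62 Å at the transition state.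

How much of each bond is there in terms of bond order? For the two forming bonds, the bond order of C9-C4 at the transition state, 0.20, is smaller than that of N5-H4, 0.71. For the two breaking bonds, the bond order of C4-H4 at the transition state, 0.14, is smaller than that of N5-C9, 0.75.

How do the charges on the carbon and its hydrogen compare between the two pictures? The analysis assigns -0.07 e on C4 in the reactant and -0.38 e on C4 at the transition state. The hydrogen carries 0.13 e on H4 in the reactant and 0.31 e on H4 at the transition state.

How far has each bond come? For the hydrogen's two bonds, C4-H4 stands at 86% of its change in bond order, and N5-H4 stands at 75% of its change in bond order. For the two bonds at the carbonyl carbon, N5-C9 stands at 38% of its change in bond order, and C9-C4 stands at 21% of its change in bond order. N5-C9 is thus less broken at the saddle point than the forecaster expected. Across the two pairs, at the transition state, C4-H4 is further along than N5-C9, and at the transition state, N5-H4 is further along than C9-C4. The spread among the four is expressed by a synchronicity of 0.69 at the transition state. On average the four forming and breaking bonds stand at 55% of their change in bond order at the transition state. As to the look of the saddle point, the blind forecast that the transition state would be late does not hold: this is a central transition state.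

What does the step cost? The two sides differ by a reaction energy of 40.4 kcal/mol. The way back has a 36.8 kcal/mol reverse barrier above the products' complex. In the forward direction the calculation finds a barrier above the reactant that comes to 77.3 kcal/mol. Against this value, the blind forecast of 90.0 kcal/mol for the barrier came out 12.7 kcal/mol too high.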